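A: Two bonds have to break in `C[C@@]1(CO)C[C@:7]2(C)[N:5]=[CH:2][C@H:1]1[N:3]=[N:4]2>>C[C@@]1(CO)C[C:7](C)=[N:5][CH:2]=[CH:1]1.[N:3]#[N:4]`: C7-N4 and N3-C1. No bond forms between atoms that were unbonded.

B: What links those atoms in the reactant?

A: C1 and C7 are the bridgeheads of a bicycle with three bridges of two atoms each. One bridge is N3 and N4, joined by a double bond. The second is C2 and N5, also joined by a double bond, with C2 on C1 and N5 on C7. The third is the quaternary carbon bearing the methyl and hydroxymethyl groups, attached to C1, and a methylene group, attached to C7.

B: So cutting C7-N4 and N3-C1 takes out the whole bridge of N3 and N4?

A: Yes. N3 and N4 leave as dinitrogen, `[N:3]#[N:4]`, and N4-N3 rises to a triple bond.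

B: And what remains?

A: A six-membered ring, `C[C:7]1=[N:5][CH:2]=[CH:1][C@](C)(CO)C1`, made of C1, C2, N5, C7, the methylene carbon and the quaternary carbon.

B: Where do the double bonds sit in that ring?

A: C7 keeps its methyl group and its methylene neighbour, and C7-N5 rises to a double bond. C2-N5 drops to a single bond, and C1-C2 rises to a double bond.

B: What becomes of the stereocentres?

A: C1 and C7 are stereocentres in the reactant and are none in the product. The quaternary carbon keeps all four of its bonds as drawn.

B: How high does the calculation put the barrier to this loss of dinitrogen?

A: Energies are electronic, at B3LYP-D3(BJ)/def2-SVP; the barrier is counted from the minimum at the reactant end of the path; each number in a solvent rests on single points at the gas-phase geometries and is set against the gas phase; 0.5 kcal/mol or less counts as about the same. The calculation finds a barrier of 5.9 kcal/mol in the gas phase for this step.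

B: With the conductor-like model, acetonitrile raises the barrier by 1.7 kcal/mol; toluene raises it by 1.0 kcal/mol.

A: With SMD, acetonitrile raises the barrier by 2.1 kcal/mol; toluene raises it by 0.9 kcal/mol.

B: Which of the two continuum models is used, the conductor-like one or SMD, moves the barrier by no more than 0.5 kcal/mol for either solvent.

A: By charge is meant the IAO charge.

B: As drawn, the labelled atoms are the bridgeheads C1 and C7, the ring carbon C2 and the nitrogens N3, N4 and N5: at them C7-N4 and N3-C1 break, and C7-N5, N4-N3, C1-C2 and C2-N5 change their bond order. At the transition state the labelled atoms bear about as much charge, signs aside, as at the reactant end of the path.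

A: Of every 100 steps computed alike whose labelled atoms bear about as much charge, signs aside, at the transition state, acetonitrile in the conductor-like model lowers the barrier in 51, leaves it about the same in 33 and raises it in 16: this step is one of the 16 with the higher barrier; in SMD acetonitrile raises this step's barrier.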